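As silicon moves along this chain, does it let go of one carbon before it has taken hold of the other?

The step as drawn is `C[SiH:1](C)[CH2:4]/[CH:8]=[CH:3]/C(=O)C(F)(F)F>>C[SiH:1](C)[C@H:3](C(=O)C(F)(F)F)[CH:8]=[CH2:4]`.

As drawn, from left to right, this step is a 1,3-silyl shift of an allylsilane.

What has to change? On the left, Si1 carries two methyl groups and a hydrogen, and its fourth bond goes to the methylene carbon C4. C4 is joined to C8, and C8 is double-bonded to C3. C3 bears a hydrogen and a carbonyl group, whose carbon carries a trifluoromethyl group. On the right, Si1 is bonded to C3, and C4 is the terminal carbon of a new double bond to C8. So Si1-C3 forms and Si1-C4 breaks, while C4-C8 rises to a double bond and C8-C3 drops to a single bond.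

What distances must the silicon span? The two ends of the path have Si1-C4 at 1.92 Å at the reactant end of the path and Si1-C3 at 1.95 Å at the product end of the path. The saddle point, with a single imaginary frequency of 243i cm-1, has Si1-C3 at 2.41 Å and Si1-C4 at 2.56 Å at the transition state.

Which of the two silicon bonds has come further at that point? Here, bond orders are Wiberg bond orders in the IAO basis and charges are IAO charges, at B3LYP-D3(BJ)/def2-SVP. The optimised structure has an Si1-C3 bond order of 0.20 at the transition state and an Si1-C4 bond order of 0.16. Si1-C4 stands at 83% of its change in bond order, while Si1-C3 stands at 24% of its change in bond order. At the transition state, Si1-C3 is less advanced than Si1-C4.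

What happens in the three-carbon chain between them? The same structure has a C4-C8 bond order of 1.47 at the transition state and a C8-C3 bond order of 1.16.

How does charge shift at the two carbons that exchange the silicon? The departure point C4 goes from a charge of -0.52 e on C4 at the reactant end of the path to a charge of -0.34 e on C4 at the transition state. The arrival point C3 goes from a charge of -0.24 e on C3 at the reactant end of the path to a charge of -0.34 e on C3 at the transition state.

Where between reactant and product does the saddle point lie? The transition state is central, and the two forming and breaking bonds have made 54% of their change in bond order on average at the transition state.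

Is there a break in the path, and in what sequence do the two silicon bonds move? Along the path the bonds change in one stage. As for the sequence, along the path Si1-C4 changes before Si1-C3.

How high is the climb? Barriers are counted from the reactant at its lowest located minimum; unless something else is named they are given in electronic energy, in the gas phase, at ωB97M-V/def2-TZVP//B3LYP-D3(BJ)/def2-SVP. The calculation gives a barrier of 39.3 kcal/mol in electronic energy above the reactant at its lowest located minimum at ωB97M-V/def2-TZVP//B3LYP-D3(BJ)/def2-SVP in the gas phase.

Where does the step end? Its end point comes with a reaction energy in electronic energy between the separate, relaxed molecules of the two sides at ωB97M-V/def2-TZVP//B3LYP-D3(BJ)/def2-SVP in the gas phase that comes to 2.7 kcal/mol.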